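Which bonds have to be made and which broken in `CCC[N-:4]/[N+:1](C)=[N:8]/C.Cl[C:5]#[CH:9]>>CCC[N:4]1[N:1](C)[N:8](C)[C:5](Cl)=[CH:9]1`? Two bonds form, N8-C5 and N4-C9, and no bond breaks. N8-N1 drops to a single bond, and C5-C9 is drawn triple on the left and double on the right. What does each atom carry? N4 has the propyl group and the formal negative charge, N1 has a methyl group and the formal positive charge, and N8 has a methyl group of its own. On the other molecule, C5 carries the chlorine and C9 carries the hydrogen. Look at the right-hand side and you find N4, N1, N8, C5 and C9 joined in a five-membered ring.

The step drawn here, read from left to right, is a 1,3-dipolar cycloaddition of an azimine to an alkyne.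

At the saddle point the reacting atoms form a ring of five atoms. That saddle point and the minima on both sides were optimised at B3LYP-D3(BJ)/def2-SVP in gas phase. Every other level you meet here is a single point on those geometries. Two questions are open. How high is the barrier, and how far does its number differ from one level to another?

Energies are given in electronic energy at B3LYP-D3(BJ)/def2-SVP in the gas phase, unless something else is named, and a barrier is counted from the separated molecules.

Start with the level of the geometry. The calculation gives a 12.4 kcal/mol barrier in electronic energy above the separated molecules at B3LYP-D3(BJ)/def2-SVP in the gas phase. And the step as a whole? It carries a reaction energy in electronic energy between the separate, relaxed molecules of the two sides at B3LYP-D3(BJ)/def2-SVP in the gas phase that comes to -59.2 kcal/mol.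

What do you get for the barrier at PBE0-D3(BJ)/def2-SVP, which keeps the basis set of the geometry's level? You get an 11.4 kcal/mol barrier in electronic energy above the separated molecules at PBE0-D3(BJ)/def2-SVP//B3LYP-D3(BJ)/def2-SVP in the gas phase. For the two sides of the step there is a reaction energy in electronic energy between the separate, relaxed molecules of the two sides at PBE0-D3(BJ)/def2-SVP//B3LYP-D3(BJ)/def2-SVP in the gas phase that comes to -66.8 kcal/mol. Going from B3LYP-D3(BJ)/def2-SVP to PBE0-D3(BJ)/def2-SVP//B3LYP-D3(BJ)/def2-SVP, in electronic energy in the gas phase, moves the barrier, counted from the separated molecules, by 0.9 kcal/mol, which counts as about the same.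

Next come two basis sets under one functional's name. What do you find at M06-2X/6-31G(d)? Here you find a 12.8 kcal/mol barrier in electronic energy above the separated molecules at M06-2X/6-31G(d)//B3LYP-D3(BJ)/def2-SVP in the gas phase. The step as a whole carries a reaction energy in electronic energy between the separate, relaxed molecules of the two sides at M06-2X/6-31G(d)//B3LYP-D3(BJ)/def2-SVP in the gas phase that comes to -63.6 kcal/mol. Going from B3LYP-D3(BJ)/def2-SVP to M06-2X/6-31G(d)//B3LYP-D3(BJ)/def2-SVP, in electronic energy in the gas phase, moves the barrier, counted from the separated molecules, by 0.4 kcal/mol, which counts as about the same.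

What happens with the other basis set, at M06-2X/def2-TZVP? You now have a 17.3 kcal/mol barrier in electronic energy above the separated molecules at M06-2X/def2-TZVP//B3LYP-D3(BJ)/def2-SVP in the gas phase. Between the two sides you have a reaction energy in electronic energy between the separate, relaxed molecules of the two sides at M06-2X/def2-TZVP//B3LYP-D3(BJ)/def2-SVP in the gas phase that comes to -55.9 kcal/mol. Going from B3LYP-D3(BJ)/def2-SVP to M06-2X/def2-TZVP//B3LYP-D3(BJ)/def2-SVP, in electronic energy in the gas phase, raises the barrier, counted from the separated molecules, by 5.0 kcal/mol.

And what does ωB97X-D/def2-TZVP say of this saddle point? The calculation yields a 19.6 kcal/mol barrier in electronic energy above the separated molecules at ωB97X-D/def2-TZVP//B3LYP-D3(BJ)/def2-SVP in the gas phase. For the step as a whole it yields a reaction energy in electronic energy between the separate, relaxed molecules of the two sides at ωB97X-D/def2-TZVP//B3LYP-D3(BJ)/def2-SVP in the gas phase that comes to -57.4 kcal/mol. Going from B3LYP-D3(BJ)/def2-SVP to ωB97X-D/def2-TZVP//B3LYP-D3(BJ)/def2-SVP, in electronic energy in the gas phase, raises the barrier, counted from the separated molecules, by 7.2 kcal/mol.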